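`[CH2:1]=[O+:7][O-:4].C[C:9]1=[CH:6]CCCC1=O`

Two bonds have to be made: C1-C9 forms and O4-C6 forms. The partners are `[CH2:1]=[O+:7][O-:4]`, a chain of three heavy atoms in which the methylene carbon C1 is doubly bonded to O7 and O7 carries the terminal O4, and `C[C:9]1=[CH:6]CCCC1=O`, a six-membered ring ketone whose ring double bond joins C9 and C6. C9 bears the methyl group and is the neighbour of the carbonyl carbon. C6 bears a hydrogen and is joined to the ring methylene chain. In the product `C[C@@:9]12C(=O)CCC[C@@H:6]1[O:4][O:7][CH2:1]2` the atoms C1, O7, O4, C6 and C9 make up a five-membered ring that shares the C9-C6 edge with the carbocycle. As drawn, C1-O7 drops to a single bond, and C9-C6 drops to a single bond as well. No bond of either partner is broken outright. The transition state has the endo shape.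

The structures leave several things open. Where along the path does the transition state lie? How high is the barrier? Does one of the two new bonds run ahead of the other at the saddle point? Does the path pass through one stage or through several?

Two conventions are needed to follow the path: bond orders are Wiberg bond orders in the IAO basis, and unless something else is named, an energy here is an electronic energy at B3LYP-D3(BJ)/def2-SVP in the gas phase, and a barrier is counted from the complex of the two partners.

At the reactant end of the path, the things to look at are the two gaps between the partners, from the methylene carbon to the methyl-bearing carbon and from the terminal oxygen to the hydrogen-bearing carbon. 1% into the stretch of the path in which the bonds change, the electronic energy at B3LYP-D3(BJ)/def2-SVP in the gas phase stands at 0.6 kcal/mol above the complex of the two partners; C1-C9 is 2.73 Å long (bond order 0.07), O4-C6 is 2.60 Å long (0.09).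

The next matter is the place of the saddle point. In the calculation, the transition state comes at 28% of the stretch of the path in which the bonds change, and judged by how far the bond changes have come, the transition state is early. For the two new bonds there, at the transition state, O4-C6 and C1-C9 are about equally far along. The climb to this point comes out as a 1.8 kcal/mol barrier in electronic energy above the complex of the two partners at B3LYP-D3(BJ)/def2-SVP in the gas phase. A single-point energy on the same geometry gives a 3.1 kcal/mol barrier in electronic energy above the complex of the two partners at ωB97M-V/def2-TZVP//B3LYP-D3(BJ)/def2-SVP in the gas phase.

Beyond the saddle point the question is where each new bond reaches the midpoint of its change. The computed path shows that C1-C9 is half changed at 54% of the stretch of the path in which the bonds change, and that O4-C6 is half changed at 55% of that stretch. As for the overall form, the path has a single stage.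

What remains is the product side, where the same two contacts and the energy are inspected once again as the five-membered ring takes its form. 76% into the stretch of the path in which the bonds change, the electronic energy at B3LYP-D3(BJ)/def2-SVP in the gas phase stands at 20.0 kcal/mol below the complex of the two partners; C1-C9 is 1.87 Å long (bond order 0.74), O4-C6 is 1.82 Å long (0.72).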